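`CCCC[c:2]1[n:5][n:6][n:4](C)[n:7]1>>CCCC[C:2]#[N+:7][N-:4]C.[N:5]#[N:6]`

`C[n:4]1[n:6][n:5][c:2](CC2OCCO2)[n:7]1>>C[N-:4][N+:7]#[C:2]CC1OCCO1.[N:6]#[N:5]`

The two reactions shown share their class: either one, taken from left to right as drawn, is a loss of dinitrogen from a 2-substituted tetrazole to a nitrile imine.

Same in both the propyl member and the 1,3-dioxolan-2-yl member: the left-hand side is one tetrazole ring, made of carbon C2 and nitrogens N4, N5, N6 and N7, with a methyl group on N4 and a methylene carbon on C2. The right-hand side holds two molecules, dinitrogen and the nitrile imine. Two ring bonds are gone: C2-N5 breaks and N4-N6 breaks. N5 and N6 now stand alone as dinitrogen, drawn with a triple bond N5-N6. The nitrile imine keeps the open chain C2, N7, N4, with C2-N7 drawn as a triple bond, a formal positive charge on N7 and a formal negative charge on N4.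

The two members differ in one group: a propyl group in the propyl member, and in the other a 1,3-dioxolan-2-yl group, a saturated five-membered ring with two oxygens, bound through the carbon between them. On both sides of each reaction this group sits on the methylene carbon, and that carbon is bonded to C2. One carbon therefore stands between the group and C2, and no bond of the group itself changes.

Reaction energies are ranked with their signs, the more negative being the lower, and not ranked at 1.0 kcal/mol or less apart; for both members the reaction energy is taken between the separate, relaxed molecules of the two sides, right-hand side less left-hand side; only the level changes; the reaction energies stay electronic and in the gas phase; the same structures, those optimised at B3LYP-D3(BJ)/def2-SVP, are used at both levels.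

At B3LYP-D3(BJ)/def2-SVP, 27.4 kcal/mol is computed as the reaction energy of the propyl member, 25.2 kcal/mol as that of the 1,3-dioxolan-2-yl member: a difference of 2.2 kcal/mol, and the 1,3-dioxolan-2-yl member lies lower.

The propyl member has a reaction energy of 28.0 kcal/mol at ωB97M-V/def2-TZVP, the 1,3-dioxolan-2-yl member one of 25.6 kcal/mol; the difference comes to 2.4 kcal/mol, and the lower value belongs to the 1,3-dioxolan-2-yl member.

The 1,3-dioxolan-2-yl member's reaction energy less the propyl member's equals the energy of an exchange on paper, in which the 1,3-dioxolan-2-yl member's reaction runs forwards and the propyl member's backwards.

On going from B3LYP-D3(BJ)/def2-SVP to ωB97M-V/def2-TZVP the reaction energy of the propyl member shifts by +0.6 kcal/mol, the one of the 1,3-dioxolan-2-yl member by +0.4 kcal/mol; with its sign, the difference is -2.2 kcal/mol before and -2.4 kcal/mol after the change, 0.2 kcal/mol apart.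

The count for this class covers 46 pairs built from 46 reactions: a reaction energy shifts by 0.7 kcal/mol in the median, a difference by 0.6 kcal/mol (sizes only); eight in ten differences change by 1.1 kcal/mol at most; a lower member can be named at B3LYP-D3(BJ)/def2-SVP in 29 pairs: at ωB97M-V/def2-TZVP the same member is lower in 23, the other in none, and the call is too close in 6; that count includes this pair.

In the case of one more pair from this class, estimate the difference at ωB97M-V/def2-TZVP by the one at B3LYP-D3(BJ)/def2-SVP; eight times out of ten the two lie within 1.1 kcal/mol; the ranking is kept in 23 of 29 ranked pairs; one reaction energy alone shifts by 0.7 kcal/mol in the median, more than the 0.6 kcal/mol of a difference but short of double; the counts compare one setting with the other and give no verdict on either level.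

This pair's own difference changes by 0.2 kcal/mol between the two settings, within the rule's 1.1 kcal/mol; at B3LYP-D3(BJ)/def2-SVP as at ωB97M-V/def2-TZVP, the lower reaction energy belongs to the 1,3-dioxolan-2-yl member.

How often such an estimate holds was counted on some computed cases of the class; for further cases it may hold less often.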